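Look at the reactant with me before any number comes in. It is `N=[C:1]=[CH:4][CH3:8]`. What sits on the reacting atoms? C1 is the middle carbon of a cumulated unit: on one side it is doubly bonded to a nitrogen that bears one hydrogen, on the other side it is doubly bonded to C4. C4 bears one hydrogen and the methyl carbon C8. C1 itself has no hydrogen at all in the reactant.

Which bonds must change? In channel 2 the full change is `N=[C:1]=[CH:4][CH3:8]>>[H]/N=[CH:1]/[CH:4]=[CH2:8]`. C8-H8a breaks and C1-H8a forms. As drawn, C8-C4 rises to a double bond and C4-C1 drops to a single bond. The reacting atoms C1, C4, C8 and the hydrogen make a ring of four atoms at the transition state. In channel 1, `N=[C:1]=[CH:4][CH3:8]>>[H]/N=[CH:1]\[CH:4]=[CH2:8]`, the same kinds of bond change, with H8b of the same methyl group in the place of H8a. Where is the fork, then? It is in the product. Channel 2 gives `[H]/N=[CH:1]/[CH:4]=[CH2:8]` and channel 1 gives `[H]/N=[CH:1]\[CH:4]=[CH2:8]`, two arrangements about the double bond between nitrogen and C1.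

What would you guess from the structures alone? The forecaster pictured the nitrogen's hydrogen on one side of the molecule and its lone pair on the other. It reasoned that in channel 1 the shifting hydrogen would arrive beside the lone pair, and that in channel 2 it would arrive beside the nitrogen's hydrogen. The forecaster thought that the bridging hydrogen would be partly positive, and that the lone pair would stabilise it. The forecaster expected that channel 1 would have the lower barrier. It reasoned that the gap should be small, since the groups that differ were thought to be small and remote from the bridging hydrogen.

Now the two saddle points. For channel 2 the calculation gives lengths of 1.42 Å for C1-H8a and 1.53 Å for C8-H8a at the transition state of channel 2. For channel 1 it gives lengths of 1.41 Å for C1-H8b and 1.53 Å for C8-H8b at the transition state of channel 1. A word on definitions: charges are IAO charges and bond orders are Wiberg bond orders in the IAO basis, at B3LYP-D3(BJ)/def2-SVP on the data set's geometries. How far has each bond changed? In channel 2, at the transition state of channel 2, C8-H8a and C1-H8a are about equally far along. In channel 1, at the transition state of channel 1, C8-H8b and C1-H8b are about equally far along. On the position of each saddle point, the transition state is central in both channels. And the charge on the bridging hydrogen? The calculation finds H8a with a charge of 0.07 e at the transition state of channel 2, and it finds H8b with a charge of 0.10 e at the transition state of channel 1. For the two carbon atoms that the hydrogen bridges, the two channels are about the same in the charge on C8 and the charge on C1, all at the transition state.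

Now you need energies, and a convention for them: barriers are counted from the reactant as the data set optimised it on its own; unless something else is named they are given in electronic energy, in the gas phase, at B3LYP-D3/TZVP. The energies are the RGD1 data set's own, at B3LYP-D3/TZVP; the set assigned each saddle point to its reaction with a trained classifier and reports no path followed from any of them at a DFT level; bond orders and charges are ours, at B3LYP-D3(BJ)/def2-SVP on the data set's geometries. Do the two products differ in energy? By the calculation, the reaction energy in electronic energy at B3LYP-D3/TZVP in the gas phase (between the molecules of the two sides, each as the data set optimised it on its own) on channel 1, -4.5 kcal/mol, and that on channel 2, -4.5 kcal/mol, are about the same. On which barrier stands where: the blind forecast that channel 1 would have the lower barrier does not hold: the barrier in electronic energy at B3LYP-D3/TZVP in the gas phase (above the reactant as the data set optimised it on its own) on channel 1, 77.8 kcal/mol, is higher than that on channel 2, 73.8 kcal/mol. The calculation gives the difference as follows: the barrier in electronic energy at B3LYP-D3/TZVP in the gas phase (above the reactant as the data set optimised it on its own) of channel 2 lies 4.0 kcal/mol below that of channel 1. By these barriers, channel 2 is favoured over channel 1, of the channels that the data set holds from this reactant. On the size of the gap: the blind forecast of 2.0 kcal/mol for the gap by which channel 1 would lie below the other, both barriers taken in electronic energy at B3LYP-D3/TZVP in the gas phase (above the reactant as the data set optimised it on its own), came out 6.0 kcal/mol too large.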